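At the saddle point of the step `[H]/N=[C:8](\N)[CH2:3][C@@H:7](O)[CH:6]=O>>O[CH:7]=[CH2:3].[H]/N=[C:8](\N)[CH:6]=O` the reacting atoms form a ring of four atoms: C3, C7, C6 and C8. In the reactant, C3 is the methylene carbon between C8 and C7. C7 bears the hydroxyl group and the aldehyde carbon C6, while C8 carries the two nitrogens. Reading across the arrow, C8-C6 forms, C7-C6 breaks, C3-C8 breaks, and C7-C3 rises to a double bond. C7 keeps its hydroxyl group, C6 keeps its doubly bonded oxygen, and C8 keeps both nitrogens. One molecule becomes two: `C=CO` and `[H]/N=C(\N)C=O`.

The structures settle which bonds change, and they leave the energies open. The saddle point and the minima on both sides were optimised at B3LYP-D3(BJ)/def2-SVP, and every other level here is a single point on those geometries. How high is the barrier of this step, and what is its reaction energy? How far do these two numbers differ from level to level?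

The geometry's own level comes first. Unless something else is named, an energy here is an electronic energy at B3LYP-D3(BJ)/def2-SVP in the gas phase, and a barrier is counted from the minimum at the reactant end of the path. This step has a barrier in electronic energy above the minimum at the reactant end of the path at B3LYP-D3(BJ)/def2-SVP in the gas phase that comes to 82.0 kcal/mol. Its two ends are separated by a reaction energy in electronic energy between the minima at the two ends of the path at B3LYP-D3(BJ)/def2-SVP in the gas phase that comes to 17.5 kcal/mol.

The next level shares its basis set with the geometry's level. What barrier and what reaction energy come out on the same set of geometries?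

The step now has a barrier in electronic energy above the minimum at the reactant end of the path at B3LYP/def2-SVP//B3LYP-D3(BJ)/def2-SVP in the gas phase that comes to 82.2 kcal/mol. Its two ends are separated by a reaction energy in electronic energy between the minima at the two ends of the path at B3LYP/def2-SVP//B3LYP-D3(BJ)/def2-SVP in the gas phase that comes to 14.6 kcal/mol. Set against B3LYP-D3(BJ)/def2-SVP, B3LYP/def2-SVP//B3LYP-D3(BJ)/def2-SVP moves the barrier, counted from the minimum at the reactant end of the path, by 0.2 kcal/mol, which counts as about the same, both in electronic energy in the gas phase.

The last level differs from the geometry's level in both functional and basis set. What do the same two quantities come to here?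

The calculation arrives at a barrier in electronic energy above the minimum at the reactant end of the path at ωB97M-V/def2-TZVP//B3LYP-D3(BJ)/def2-SVP in the gas phase that comes to 83.5 kcal/mol. The two ends of the step are separated by a reaction energy in electronic energy between the minima at the two ends of the path at ωB97M-V/def2-TZVP//B3LYP-D3(BJ)/def2-SVP in the gas phase that comes to 20.4 kcal/mol. Set against B3LYP-D3(BJ)/def2-SVP, ωB97M-V/def2-TZVP//B3LYP-D3(BJ)/def2-SVP raises the barrier, counted from the minimum at the reactant end of the path, by 1.5 kcal/mol, both in electronic energy in the gas phase.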